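`O=[C:1]=[CH:4]Cl.O=[C:8]=[CH:7]Cl`

Two carbon-carbon bonds have to be made, C4-C8 and C1-C7. Two others lose their double-bond character: C4-C1 drops to a single bond, and C7-C8 drops to a single bond. All four changes belong to the same step. Each of the two reacting molecules is `O=C=CCl`, with a carbonyl carbon and a carbon bearing chlorine and hydrogen. The carbonyl carbon C1 of one molecule bonds to C7 of the other, and the carbonyl carbon C8 bonds to C4. The product `O=C1[C@H](Cl)C(=O)[C@H]1Cl` is a four-membered ring of carbon atoms carrying two carbonyl groups and two chlorine atoms. The saddle point and the minima on both sides were optimised at B3LYP-D3(BJ)/def2-SVP in the gas phase, and every other level is a single point on those geometries. How high is the barrier at the level of the geometries? How far does that number differ when the energy alone is taken at another level? Barriers are counted from the separated molecules; unless something else is named they are given in electronic energy, in the gas phase, at B3LYP-D3(BJ)/def2-SVP.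

Two single points share one basis set and open the series. Set against B3LYP-D3(BJ)/def2-SVP, B3LYP/6-31G(d)//B3LYP-D3(BJ)/def2-SVP raises the barrier, counted from the separated molecules, by 4.1 kcal/mol, both in electronic energy in the gas phase. Set against B3LYP-D3(BJ)/def2-SVP, B3LYP-D3(BJ)/6-31G(d)//B3LYP-D3(BJ)/def2-SVP lowers the barrier, counted from the separated molecules, by 1.1 kcal/mol, both in electronic energy in the gas phase. A third single point keeps the functional of the geometries and changes the basis set: set against B3LYP-D3(BJ)/def2-SVP, B3LYP-D3(BJ)/def2-TZVP//B3LYP-D3(BJ)/def2-SVP raises the barrier, counted from the separated molecules, by 1.8 kcal/mol, both in electronic energy in the gas phase. The remaining two levels have functionals of their own on that same basis set. Set against B3LYP-D3(BJ)/def2-SVP, M06-2X/def2-TZVP//B3LYP-D3(BJ)/def2-SVP raises the barrier, counted from the separated molecules, by 4.7 kcal/mol, both in electronic energy in the gas phase. For the last of the series, set against B3LYP-D3(BJ)/def2-SVP, ωB97X-D/def2-TZVP//B3LYP-D3(BJ)/def2-SVP raises the barrier, counted from the separated molecules, by 5.3 kcal/mol, both in electronic energy in the gas phase.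

These are differences, so what are the barriers themselves? Keeping the structures of the saddle point and of the minima on both sides as B3LYP-D3(BJ)/def2-SVP gave them, the barrier in electronic energy above the separated molecules in the gas phase is 11.0 kcal/mol at B3LYP-D3(BJ)/def2-SVP, 15.0 kcal/mol at B3LYP/6-31G(d), 9.9 kcal/mol at B3LYP-D3(BJ)/6-31G(d), 12.8 kcal/mol at B3LYP-D3(BJ)/def2-TZVP, 15.7 kcal/mol at M06-2X/def2-TZVP and 16.3 kcal/mol at ωB97X-D/def2-TZVP.

The same geometries also serve the two ends of the step, and the next question is what separates the two reactant molecules from the product. The level of the geometries has a reaction energy in electronic energy between the separate, relaxed molecules of the two sides at B3LYP-D3(BJ)/def2-SVP in the gas phase that comes to -33.0 kcal/mol. The series then opens with a reaction energy in electronic energy between the separate, relaxed molecules of the two sides at B3LYP/6-31G(d)//B3LYP-D3(BJ)/def2-SVP in the gas phase that comes to -30.7 kcal/mol. Its second member brings a reaction energy in electronic energy between the separate, relaxed molecules of the two sides at B3LYP-D3(BJ)/6-31G(d)//B3LYP-D3(BJ)/def2-SVP in the gas phase that comes to -35.8 kcal/mol. The third single point has a reaction energy in electronic energy between the separate, relaxed molecules of the two sides at B3LYP-D3(BJ)/def2-TZVP//B3LYP-D3(BJ)/def2-SVP in the gas phase that comes to -27.2 kcal/mol. Next in the series stands a reaction energy in electronic energy between the separate, relaxed molecules of the two sides at M06-2X/def2-TZVP//B3LYP-D3(BJ)/def2-SVP in the gas phase that comes to -29.3 kcal/mol. The series closes with a reaction energy in electronic energy between the separate, relaxed molecules of the two sides at ωB97X-D/def2-TZVP//B3LYP-D3(BJ)/def2-SVP in the gas phase that comes to -31.7 kcal/mol.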